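`FC(F)(F)[C:7]1=[C:3](C2CCC2)[C:6](=[O:10])[C:8](=[O:9])[O:2]1`

How far does the barrier of this step differ when I change the level of theory?

Let us begin with the drawing and with what sits around the atoms that take part. The five-membered ring holds O2, C8, C6, C3 and C7. C7 carries the trifluoromethyl group and C3 carries the cyclobutyl ring. C6 and C8 are neighbouring carbonyl carbons, with O10 on C6 and O9 on C8, and O2 links C8 to C7. The reaction as drawn is `FC(F)(F)[C:7]1=[C:3](C2CCC2)[C:6](=[O:10])[C:8](=[O:9])[O:2]1>>[O+:9]#[C-:8].FC(F)(F)[C:7](=[O:2])[C:3](C1CCC1)=[C:6]=[O:10]`.

As drawn, from left to right, this step is a loss of carbon monoxide from a furan-2,3-dione to an alpha-oxoketene.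

Now read the two sides against each other. O2-C8 breaks and C8-C6 breaks, so C8 and O9 depart as a small molecule of their own. O2-C7 rises to a double bond, C6-C3 rises to a double bond, C8-O9 rises to a triple bond, and C3-C7 drops to a single bond. On the right-hand side C7 still bears the trifluoromethyl group, C3 still bears the cyclobutyl ring, and C6 still bears O10.

The saddle point and the minima on both sides of it were optimised at B3LYP-D3(BJ)/def2-SVP in the gas phase, and every other level here is a single point on those geometries. How high is the barrier at the geometry's own level? What does each of the other levels give, and how large is the shift?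

Barriers are counted from the minimum at the reactant end of the path; unless something else is named they are given in electronic energy, in the gas phase, at B3LYP-D3(BJ)/def2-SVP. The calculation gives a 28.6 kcal/mol barrier in electronic energy above the minimum at the reactant end of the path at B3LYP-D3(BJ)/def2-SVP in the gas phase. Beside it stands a reaction energy in electronic energy between the minima at the two ends of the path at B3LYP-D3(BJ)/def2-SVP in the gas phase that comes to 17.1 kcal/mol.

Let us take the other levels one at a time, starting with the one that keeps the basis set of the geometry's own level. This single point comes to a 35.1 kcal/mol barrier in electronic energy above the minimum at the reactant end of the path at PBE0-D3(BJ)/def2-SVP//B3LYP-D3(BJ)/def2-SVP in the gas phase. For the two ends of the path it has a reaction energy in electronic energy between the minima at the two ends of the path at PBE0-D3(BJ)/def2-SVP//B3LYP-D3(BJ)/def2-SVP in the gas phase that comes to 25.4 kcal/mol. Set against B3LYP-D3(BJ)/def2-SVP, PBE0-D3(BJ)/def2-SVP//B3LYP-D3(BJ)/def2-SVP raises the barrier, counted from the minimum at the reactant end of the path, by 6.4 kcal/mol, both in electronic energy in the gas phase.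

Next come the two levels that share one basis set with each other. The first of them yields a 27.1 kcal/mol barrier in electronic energy above the minimum at the reactant end of the path at M06-2X/6-311+G(d,p)//B3LYP-D3(BJ)/def2-SVP in the gas phase, and with it goes a reaction energy in electronic energy between the minima at the two ends of the path at M06-2X/6-311+G(d,p)//B3LYP-D3(BJ)/def2-SVP in the gas phase that comes to 8.9 kcal/mol. Set against B3LYP-D3(BJ)/def2-SVP, M06-2X/6-311+G(d,p)//B3LYP-D3(BJ)/def2-SVP lowers the barrier, counted from the minimum at the reactant end of the path, by 1.5 kcal/mol, both in electronic energy in the gas phase. The second of the pair yields a 29.1 kcal/mol barrier in electronic energy above the minimum at the reactant end of the path at ωB97X-D/6-311+G(d,p)//B3LYP-D3(BJ)/def2-SVP in the gas phase, and with it goes a reaction energy in electronic energy between the minima at the two ends of the path at ωB97X-D/6-311+G(d,p)//B3LYP-D3(BJ)/def2-SVP in the gas phase that comes to 11.9 kcal/mol. Set against B3LYP-D3(BJ)/def2-SVP, ωB97X-D/6-311+G(d,p)//B3LYP-D3(BJ)/def2-SVP moves the barrier, counted from the minimum at the reactant end of the path, by 0.4 kcal/mol, which counts as about the same, both in electronic energy in the gas phase.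

The remaining level brings a basis set of its own. Its single point comes to a 28.2 kcal/mol barrier in electronic energy above the minimum at the reactant end of the path at ωB97M-V/def2-TZVP//B3LYP-D3(BJ)/def2-SVP in the gas phase, and with it goes a reaction energy in electronic energy between the minima at the two ends of the path at ωB97M-V/def2-TZVP//B3LYP-D3(BJ)/def2-SVP in the gas phase that comes to 10.6 kcal/mol. Set against B3LYP-D3(BJ)/def2-SVP, ωB97M-V/def2-TZVP//B3LYP-D3(BJ)/def2-SVP moves the barrier, counted from the minimum at the reactant end of the path, by 0.4 kcal/mol, which counts as about the same, both in electronic energy in the gas phase.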